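`N#[C:8]/[NH+:5]=[C-:1]\[CH:6]=[CH2:2]`

Let us draw the ring on the board and go round it: C8, N5, C1, C6, C2. Those are the five atoms in which the bonds change, and at the transition state they close up into a ring of five atoms. The starting structure is `N#[C:8]/[NH+:5]=[C-:1]\[CH:6]=[CH2:2]`. Reading it off, the cyano carbon C8 hangs on N5, N5 carries the formal positive charge and a hydrogen, C1 next to it carries the formal negative charge, and C1 is joined through C6 to the terminal methylene carbon C2. The product is `N#[C:8][CH2:2][CH:6]=[C:1]=[NH:5]`. Now the cyano group sits on C2, and N5 keeps only its hydrogen and its link to C1.

So what has to happen, as drawn? C2-C8 forms. N5-C8 breaks. Inside the chain, C2-C6 drops to a single bond, and C6-C1 rises to a double bond, which leaves C6, C1 and N5 as a cumulated run of two double bonds. The cyano group walks from one end of the four-atom chain to the other, and the formal charges vanish on the way.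

We put our questions next to the drawing. Does the cyano carbon let go of nitrogen while it takes hold of carbon, or do the two events come one after the other? Where along the path does the top of the energy profile lie? How high is it?

Two conventions, and then we walk. For the bonds, by bond order is meant the Wiberg bond order in the IAO basis. For the energies, energies are given in electronic energy at B3LYP-D3(BJ)/def2-SVP in the gas phase, unless something else is named, and a barrier is counted from the minimum at the reactant end of the path.

We start near the reactant end and look at the two bonds to C8, the old one to nitrogen and the new one to carbon. In the calculation, 4% into the stretch of the path in which the bonds change, the electronic energy at B3LYP-D3(BJ)/def2-SVP in the gas phase stands at 12.4 kcal/mol above the minimum at the reactant end of the path; C2-C8 is 2.34 Å long (bond order 0.10), N5-C8 is 1.40 Å long (1.04).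

Next we ask about the top of the profile. On the position, the transition state lies at 40% of the stretch of the path in which the bonds change. The height of that point is a barrier in electronic energy above the minimum at the reactant end of the path at B3LYP-D3(BJ)/def2-SVP in the gas phase that comes to 25.7 kcal/mol. A single-point energy on the same geometries yields a barrier in electronic energy above the minimum at the reactant end of the path at ωB97M-V/def2-TZVP//B3LYP-D3(BJ)/def2-SVP in the gas phase that comes to 30.9 kcal/mol.

Now we move past the top, toward the product side, and keep our eyes on the same two contacts of C8. What does the cyano carbon hold on to there, and where does the energy stand? At this place, 74% into the stretch of the path in which the bonds change, the electronic energy at B3LYP-D3(BJ)/def2-SVP in the gas phase stands at 14.9 kcal/mol above the minimum at the reactant end of the path; C2-C8 is 1.54 Å long (bond order 0.96), N5-C8 is 1.85 Å long (0.36).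

That leaves the question of sequence, which we wrote down at the beginning for the two bonds of the migrating carbon. Computed bond orders followed over the whole stretch settle it: along the path N5-C8 lags behind C2-C8.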